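Bonds to break in `COc1ccccc1[C:5]1=[C:2](Cl)[C:6](=[O:1])[C:8](=[O:9])[O:7]1>>COc1ccccc1[C:5]([C:2](Cl)=[C:6]=[O:1])=[O:7].[C-:8]#[O+:9]`: O7-C8 and C8-C6. Bonds to make between atoms that start apart: none. The other changes sit on pairs of atoms already joined. As drawn, from left to right, this step is a loss of carbon monoxide from a furan-2,3-dione to an alpha-oxoketene.

The reactant `COc1ccccc1[C:5]1=[C:2](Cl)[C:6](=[O:1])[C:8](=[O:9])[O:7]1` is a five-membered ring of O7, C8, C6, C2 and C5. C8 carries the carbonyl oxygen O9 and is bonded to the ring oxygen O7, so C8 is the carbonyl carbon of a cyclic ester. C6 is its neighbour in the ring, a ketone carbon bearing O1, so the two carbonyl groups stand side by side. C2 bears the chlorine and is double-bonded to C5. C5 bears the aryl group, a phenyl ring with a methoxy group ortho to the point of attachment, and C5 is also bonded to O7. Neither the chlorine nor the aryl group has a bond on the list of changes; both are simply carried along.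

Cutting O7-C8 and C8-C6 takes C8 out of the ring, and C8 leaves with O9 as `[C-:8]#[O+:9]`, where C8-O9 rises to a triple bond. O7-C5 rises to a double bond. C2-C5 drops to a single bond. C6-C2 rises to a double bond. C6-O1 is drawn as a double bond on both sides of the arrow. The open chain `COc1ccccc1[C:5](=[O:7])[C:2](Cl)=[C:6]=[O:1]` has a ketone at C5, still carrying the aryl group, and a ketene unit running over C2, C6 and O1, with the chlorine on C2.

Electronic energies in the gas phase, barriers from the reactant at its lowest located minimum; both levels on geometries from B3LYP-D3(BJ)/def2-SVP. -3.5 kcal/mol: by so much this step's barrier moves from B3LYP-D3(BJ)/def2-SVP, 33.4 kcal/mol, to B3LYP-D3(BJ)/def2-TZVP, 29.9 kcal/mol. Over 219 steps of the class, computed alike, that change has a median of -3.4 kcal/mol; its middle eight tenths run from -4.3 kcal/mol to -2.9 kcal/mol: this step lies inside that span. The barrier at B3LYP-D3(BJ)/def2-SVP with the class's median added came within 0.9 kcal/mol of the barrier at B3LYP-D3(BJ)/def2-TZVP in eight of ten or more of these steps: allow for as much on a next step of the class. This step's own sum, 30.0 kcal/mol, misses its barrier at B3LYP-D3(BJ)/def2-TZVP by 0.1 kcal/mol: within the allowance.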